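Which bonds have to be made and broken here? You read them off the labels of this reaction: `C=[C:7]([CH:4]=[CH2:8])[CH2:5][NH:6]C>>C[N:6]=[CH2:5].C=[C:7]=[CH:4][CH3:8]`. The class of this step gathers steps that start from one molecule, drawn from two public data sets and recomputed alike, in each of which, as here, a carbon-hydrogen bond forms, a carbon-carbon bond breaks, a hydrogen-nitrogen bond breaks, a carbon-carbon single bond becomes a double bond, a carbon-nitrogen single bond becomes a double bond and a carbon-carbon double bond becomes a single bond. In the steps of one class the same bonds change and the same ones share an atom; the members have at most 10 non-hydrogen atoms.

What is the starting molecule? You have a secondary amine: N6 carries a methyl group, the hydrogen H6 and the methylene carbon C5. C5 links N6 to C7, an inner carbon of a conjugated diene. C7 bears a methylene end through a double bond, and its other diene neighbour is C4, which carries one hydrogen and is double-bonded to the methylene end C8.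

Now the changes, taken by label. C8-H6 forms and N6-H6 breaks, which hands H6 from the nitrogen to the diene end C8. C5-C7 breaks, and the molecule comes apart into two fragments. C5-N6 rises to a double bond, C4-C7 rises to a double bond, and C8-C4 drops to a single bond. How many atoms take part in the ring? At the saddle point the reacting atoms H6, N6, C5, C7, C4 and C8 form a ring of six atoms. What do you end up with? You get an imine, in which N6 bears the methyl group and C5 is a methylene end, and an allene, in which C7 stands between two double bonds and C8 is a methyl group.

Electronic energies in the gas phase, barriers from the minimum at the reactant end of the path; both levels on geometries from B3LYP-D3(BJ)/def2-SVP. This step's barrier reads 61.9 kcal/mol at M06-2X/def2-TZVP and 62.9 kcal/mol at ωB97M-V/def2-TZVP, a move by +1.0 kcal/mol. That move has a median of +1.4 kcal/mol in its class (62 steps computed alike) and runs from -0.2 kcal/mol to +2.1 kcal/mol in eight of ten: this step lies inside that span. Here the allowance outweighs the class's median move, +1.4 kcal/mol; the barrier at ωB97M-V/def2-TZVP of a next step computed alike is estimated by its barrier at M06-2X/def2-TZVP with the class's median added, give or take 1.6 kcal/mol: of the steps counted, eight of ten or more bear that out. With nothing added this step's barriers at M06-2X/def2-TZVP and at ωB97M-V/def2-TZVP lie 1.0 kcal/mol apart; once the median is added the distance is 0.4 kcal/mol (the sum: 63.3 kcal/mol): within the allowance. This step is one of the 62 steps counted.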